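What did the forecaster have in hand? It saw the structures, the bonds that change, the level and the medium; it saw no number of the calculation. The reactant is `Clc1ccc([C@@H:7]2[CH:1]=[CH:4][CH2:6][N:9]=[N:3]2)cc1`, a six-membered ring of C7, C1, C4, C6, N9 and N3. C7 carries a hydrogen and the chlorophenyl group, and C6 is a methylene. C1 and C4 share a double bond, and so do N9 and N3. N3 is joined to C7, and N9 to C6. C7-N3 and C6-N9 break, C7-C1 and C4-C6 rise to double bonds, C1-C4 drops to a single bond, and N9 and N3 leave as dinitrogen. The step drawn here, read from left to right, is a retro-Diels-Alder loss of dinitrogen from a 3,6-dihydropyridazine to a diene. The forecaster did not have the lengths of the breaking bonds at the saddle point, the place of that saddle point on the path, or its height.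

The forecaster argued that N9-N3 would end as the triple bond of a very stable diatomic. It reasoned that the carbon fragment would gain full conjugation as well. The forecaster concluded that a fragmentation this exergonic should reach its transition state with the ring still largely intact. The forecaster judged the transition state to be early.

The forecaster thought the two carbon-nitrogen bonds would stretch unequally. It reasoned that radical or allylic character at C7 would spread into the chlorophenyl ring and that C6 would stay a plain methylene. The forecaster expected C7-N3 to stand longer than C6-N9 at the saddle point.

For the height, the forecaster judged that a cyclic azo compound should expel dinitrogen more easily than an all-carbon ring would fragment. It argued that a stable and isolable heterocycle should still have a barrier to cross, but it was mistaken to take this ring as stable and isolable, since rings of this kind are known to lose dinitrogen readily even in the cold.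

Each of these questions now needs an answer from the calculation. The first thing to ask is how long the breaking bonds get. The calculation opens with a C7-N3 distance of 1.53 Å at the reactant end of the path and arrives at a C7-N3 distance of 1.96 Å at the transition state. The forecast of 2.25 Å for C7-N3 came out 0.29 Å too long. The same question goes to the bond at the methylene end. There the path runs from a C6-N9 distance of 1.50 Å at the reactant end of the path to a C6-N9 distance of 1.71 Å at the transition state. The forecast of 2.05 Å for C6-N9 came out 0.34 Å too long. Set side by side, C6-N9 at the transition state, 1.71 Å, is shorter than C7-N3, 1.96 Å.

Lengths are one measure and bond orders another, and a sceptic wants both. By bond order is meant the Wiberg bond order in the IAO basis, by charge the IAO charge, at B3LYP-D3(BJ)/def2-SVP. The saddle point carries C7-N3 with a bond order of 0.50 at the transition state and C6-N9 with a bond order of 0.67. Three carbon-carbon bonds change order in the same step, and the optimised structure has C7-C1 with a bond order of 1.26, C4-C6 with a bond order of 1.21 and C1-C4 with a bond order of 1.62. Between the two nitrogens stands N9-N3 with a bond order of 2.34.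

How much of the change has happened at that point? Counted bond by bond, C7-N3 has covered 45% of the way to its product bond order, and C6-N9 has covered 30% of the way to its product bond order. The two breaking bonds have made 37% of their change in bond order on average. The blind forecast that the transition state would be early holds: the transition state is early.

How many stages does the path have? Along the path the bonds change in one stage.

That leaves the energies, and they need a convention. What follows is free energy (harmonic, 1 M) at ωB97M-V/def2-TZVP on geometries from B3LYP-D3(BJ)/def2-SVP in the gas phase wherever nothing else is named, with each barrier counted from the minimum at the reactant end of the path. The overall balance comes before the height: the calculation arrives at a reaction energy in free energy (harmonic, 1 M) between the minima at the two ends of the path at ωB97M-V/def2-TZVP//B3LYP-D3(BJ)/def2-SVP in the gas phase that comes to -45.0 kcal/mol.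

How high is the saddle point, and how much does the answer depend on the functional? On the geometries optimised at B3LYP-D3(BJ)/def2-SVP, the saddle point's and those of the minima on both sides, the barrier in free energy (harmonic, 1 M) above the minimum at the reactant end of the path in the gas phase comes to 7.0 kcal/mol at B3LYP-D3(BJ)/def2-SVP, 6.3 kcal/mol at B3LYP-D3(BJ)/6-31G(d), 5.7 kcal/mol at B3LYP-D3(BJ)/def2-TZVP, 11.7 kcal/mol at ωB97X-D/6-311+G(d,p) and 11.5 kcal/mol at ωB97M-V/def2-TZVP. The blind forecast of 32.0 kcal/mol for the barrier in free energy (harmonic, 1 M) above the minimum at the reactant end of the path at ωB97M-V/def2-TZVP//B3LYP-D3(BJ)/def2-SVP in the gas phase came out 20.5 kcal/mol too high.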